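`N#CC[C:4]#[N+:5][S-:1].C[C:3](C)=[CH:2]c1ncco1>>C[C:3]1(C)[S:1][N:5]=[C:4](CC#N)[C@H:2]1c1ncco1`

`[CH:4]#[N+:5][S-:1].C[C:3](C)=[CH:2]c1ncco1>>C[C:3]1(C)[S:1][N:5]=[CH:4][C@@H:2]1c1ncco1`

Each of the two reactions drawn here, read from left to right, is a 1,3-dipolar cycloaddition of a nitrile sulfide to an alkene.

One thing differs between the two drawings: the group on C4 of the nitrile sulfide. The cyanomethyl member has a methylene carbon there, and that carbon carries a cyano group; the hydrogen member has a plain hydrogen. C4 is itself a reacting atom, one that gains a bond, so the change sits directly on the reacting atoms. The cyano group of the cyanomethyl member lies further off and takes no part in the bonds that change.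

The rest of the drawing is shared. The nitrile sulfide is a short chain: C4 is triply bonded to N5, which carries a formal positive charge, and S1 at the end carries a formal negative charge. The alkene partner is the same in both members. C3 bears two methyl groups, and C2 bears a hydrogen and an oxazole ring, attached through the ring carbon between its nitrogen and oxygen.

Two bonds form, C4-C2 and S1-C3. C2-C3 drops to a single bond, and C4-N5, triple in the reactant, is drawn double in the product. No atom leaves, and the formal charges are gone. Each product is a five-membered ring running S1, N5, C4, C2, C3, with the oxazole on C2 and the two methyl groups on C3.

One set of geometries, from the gas phase, serves both media; the numbers compared are electronic energies at B3LYP-D3(BJ)/def2-SVP; no lower barrier is named where the two lie within 1.0 kcal/mol; the two barriers have the same kind of zero: the separated molecules.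

In the gas phase the barrier is 2.0 kcal/mol for the cyanomethyl member and 7.1 kcal/mol for the hydrogen member; between the two lies a gap of 5.1 kcal/mol, the cyanomethyl member being the lower.

In a conductor-like polarizable continuum model of acetonitrile the calculation gives 6.5 kcal/mol for the cyanomethyl member and 9.8 kcal/mol for the hydrogen member: the two lie 3.3 kcal/mol apart, and the cyanomethyl member has the lower barrier.

Going from the gas phase to the conductor-like model of acetonitrile, the barrier of the cyanomethyl member moves by +4.5 kcal/mol, that of the hydrogen member by +2.7 kcal/mol; with its sign, as the hydrogen member's barrier less the cyanomethyl member's, the gap reads +5.1 kcal/mol and then +3.3 kcal/mol: a move of 1.8 kcal/mol.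

For the 522 pairs counted in this class, which 364 reactions make up, the same change of medium moves a barrier by 2.9 kcal/mol in the median and a pair's gap by 0.6 kcal/mol, sizes without sign; eight of ten gaps move by 1.2 kcal/mol or less; of the 284 pairs whose gap is called in the gas phase, the order in the conductor-like model of acetonitrile is the same in 235, the reverse in 1 and too close to call in 48; this pair is among those counted.

Should a further pair of this class come up, the gap in the conductor-like model of acetonitrile is usually found within 1.2 kcal/mol of the gap in the gas phase; against a gap's 0.6 kcal/mol, a barrier's own median move is 2.9 kcal/mol: twice as much or more; these numbers are on the change of medium alone, not on how true the continuum model is.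

Worked on this pair: a move of 1.8 kcal/mol, beyond the allowance of 1.2 kcal/mol; the order of the two holds, with the cyanomethyl member the lower in the gas phase as in the conductor-like model of acetonitrile.

How often such an estimate holds was counted on some computed cases of the class; for further cases it may hold less often.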